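In the reaction as drawn, `CC(=O)O[c:5]1nc[cH:8][n:6][n:4]1.c1cncc([C:1]#[CH:2])c1>>CC(=O)O[c:5]1nc[cH:8][cH:2][c:1]1-c1cccnc1.[N:6]#[N:4]`, an acetoxy group stands on C5 of the triazine through its single-bonded oxygen, and a hydrogen stands on C8, across the ring from it; on the alkyne, C1 bears a pyridine ring and C2 bears a hydrogen. The step drawn here, read from left to right, is a Diels-Alder reaction of a triazine or pyridazine with an alkyne in which dinitrogen leaves in the same kinetic step. From the saddle point the path followed at this level leads down to the aromatic ring and dinitrogen and passes the bicyclic adduct's geometry without stopping at a minimum. The triazine `CC(=O)O[c:5]1nc[cH:8][n:6][n:4]1` is a six-membered ring with three nitrogens and three carbons. N4 and N6 are direct neighbours in it; N4 is bonded to C5 and N6 to C8. The other ring neighbour of C5 is the third nitrogen, and the other ring neighbour of C8 is the one unlabelled carbon. The alkyne `[CH:2]#[C:1]c1cccnc1` is terminal, and its pyridine ring is joined to C1 through the ring carbon one atom removed from the ring nitrogen. Two bonds form, C5-C1 and C8-C2, joining the two alkyne carbons to the two triazine carbons that lie across the ring from each other. Two bonds break, C5-N4 and N6-C8. N4 and N6 leave as dinitrogen `[N:6]#[N:4]`, with N4-N6 as its triple bond. What is new in `CC(=O)O[c:5]1nc[cH:8][cH:2][c:1]1-c1cccnc1` is a pyridine ring built from C5, C1, C2, C8 and the two unlabelled atoms of the triazine, with C1-C2 as a ring bond in place of the triple bond. In that ring C5 bears the acetoxy group, C1 bears the alkyne's pyridine ring, and C2 and C8 each bear a hydrogen. The geometries come from B3LYP-D3(BJ)/def2-SVP; the barriers, electronic energies in the gas phase, count from the separated molecules. -0.1 kcal/mol: by so much this step's barrier moves from M06-2X/def2-TZVP, 23.9 kcal/mol, to ωB97M-V/def2-TZVP, 23.8 kcal/mol. Computed alike, 296 steps of its class show a median move of -0.5 kcal/mol; eight of ten are found in the span from -1.0 kcal/mol to -0.1 kcal/mol: this step lies at the upper edge of that span. The class's median move, -0.5 kcal/mol, is slight, and the allowance is what counts; for a next step computed alike expect the barrier at ωB97M-V/def2-TZVP within 0.5 kcal/mol of its barrier at M06-2X/def2-TZVP plus the class's median: in eight of ten cases or more a counted step stayed within the allowance. Before anything is added, this step's two barriers stand 0.1 kcal/mol apart; counting the median in, the sum is 23.4 kcal/mol, the distance 0.4 kcal/mol: within the allowance; for this one step adding the median widens the miss. The 296 steps counted do not include this step.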